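On seeing the two structures, the forecaster thought of a thermal cycloaddition between a three-atom dipole and a two-atom partner. It reasoned that both new bonds between nitrogen and carbon would be made at one transition state. The drawn structures set the frame for that thought. Partner A is `[N-:5]=[N+:9]=[N:3]c1ccc(C(F)(F)F)cc1`, which bears N3, N5 and N9, and partner B is `[CH:1]#[C:2]COC`, which bears C1 and C2. The nitrogen N3 carries the aryl ring with its trifluoromethyl group, N9 is the middle nitrogen, and N5 is the terminal one. On the alkyne, C1 is the carbon with the hydrogen and C2 the one joined to the methoxymethyl group. In the product, `COC[c:2]1[cH:1][n:3](-c2ccc(C(F)(F)F)cc2)[n:9][n:5]1`, these five atoms make up a five-membered ring. The bond N3-C1 forms and the bond N5-C2 forms.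

For the barrier, the forecaster reasoned that the trifluoromethyl group would pull electron density out of the azide. The forecaster judged the methoxymethyl group to be nearly neutral in its electronic effect. It concluded that neither partner would be strongly activated, so the barrier was expected to be an ordinary one for a thermal reaction of this kind. The forecaster thought that counting from the weakly bound complex would add something on top.

For the geometry, the forecaster assumed that the terminal nitrogen would be the more reactive end of the dipole. The bond from N5 to C2 was therefore expected to be the shorter of the two at the transition state, and the bond from N3 to C1 was expected to be the longer. On the position of the transition state, the forecaster argued that a strong release of energy and a barrier of some height would pull in opposite directions, so it guessed a central transition state.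

The geometry comes before the energies. At the saddle point the optimised structure has an N3-C1 distance of 2.23 Å at the transition state. The forecast of 2.29 Å for N3-C1 is 0.06 Å longer than the calculated value and counts as a hit. The other contact, from the terminal nitrogen to the substituted carbon, appears with an N5-C2 distance of 2.13 Å. On that second distance, the forecast of 2.17 Å for N5-C2 is 0.04 Å longer than the calculated value and counts as a hit. Set side by side, N5-C2 at the transition state, 2.13 Å, is shorter than N3-C1, 2.23 Å. Both contacts end as ring bonds, and the product end of the path shows an N3-C1 distance of 1.37 Å at the product end of the path and an N5-C2 distance of 1.37 Å.

An energy needs its convention: what follows is enthalpy at ωB97M-V/def2-TZVP on geometries from B3LYP-D3(BJ)/def2-SVP in the gas phase wherever nothing else is named, with each barrier counted from the complex of the two partners. A decomposition of the climb from the separated molecules is available, and in it the 18.7 kcal/mol of electronic energy to distort partner A, the 6.8 kcal/mol of electronic energy to distort partner B and the electronic interaction energy of -12.9 kcal/mol between them add up to the barrier of 12.6 kcal/mol in electronic energy above the separated molecules at B3LYP-D3(BJ)/def2-SVP in the gas phase. Of the two costs of distortion, the electronic distortion energy of partner A at B3LYP-D3(BJ)/def2-SVP in the gas phase, 18.7 kcal/mol, is larger than that of partner B, 6.8 kcal/mol. From the complex, the calculation gives a barrier in enthalpy above the complex of the two partners at ωB97M-V/def2-TZVP//B3LYP-D3(BJ)/def2-SVP in the gas phase that comes to 24.7 kcal/mol. As to this height, the blind forecast of 26.0 kcal/mol for the barrier in enthalpy above the complex of the two partners at ωB97M-V/def2-TZVP//B3LYP-D3(BJ)/def2-SVP in the gas phase lies 1.3 kcal/mol over the calculated value and counts as a hit. Beyond the saddle point the path leads to the triazole with a reaction energy of -63.0 kcal/mol in enthalpy between the minima at the two ends of the path at ωB97M-V/def2-TZVP//B3LYP-D3(BJ)/def2-SVP in the gas phase.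

What remains is how far the bonding has come at the saddle point. For this purpose, the bond orders are of Wiberg's kind, in the IAO basis and the charges are IAO charges, at B3LYP-D3(BJ)/def2-SVP. The two new contacts carry an N3-C1 bond order of 0.26 at the transition state and an N5-C2 bond order of 0.31. The bonds that give up order stand at an N9-N5 bond order of 2.11 and a C1-C2 bond order of 2.53. Expressed as progress, N3-C1 has covered 21% of the way to its product bond order, and N5-C2 has covered 23% of the way to its product bond order. The computed measure of balance between the changing bonds is a synchronicity of 0.95 at the transition state, and along the path the bonds change in one stage. Charge moves between the fragments as well: partner A has taken up 0.05 e of charge at the transition state. Where the saddle point lies on the path is the last question, and the blind forecast that the transition state would be central does not hold: the transition state is early.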